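What happens to this molecule, bond by bond, and how high is the barrier to it?

Start with the drawing and with the groups at its reacting atoms: `FC(F)(F)OC[C@@:3]1([Cl:1])[N:8]=[N:5]1>>FC(F)(F)OC[C:3][Cl:1].[N:8]#[N:5]`. The step drawn here, read from left to right, is a loss of dinitrogen from a diazirine to a carbene.

Let us read the left side slowly. The reactant holds one three-membered ring, built from one carbon and two nitrogens. Its carbon is C3, and its nitrogens are N8 and N5, joined to each other by a double bond and each joined to C3 by a single bond. Neither nitrogen carries any further group. C3 has no hydrogen, and its four bonds are all to heavy atoms: two within the ring, one to the chlorine Cl1, and one to a methylene carbon outside the ring. That methylene carbon carries two hydrogens and an oxygen, and the oxygen carries a trifluoromethyl group. The oxygen thus stands two bonds away from C3, and all three fluorines stand on one carbon. No atom in the reactant bears a formal charge.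

Now read across the arrow, bond by bond. C3-N8 breaks, and C3-N5 breaks, so the ring opens. N8-N5 rises to a triple bond, and N8 and N5 end up as a separate molecule, bonded only to each other. What is new in the other product lies at C3: it now bears two bonds, one to Cl1 and one to the methylene carbon. The chain from the methylene carbon to the trifluoromethyl group is drawn the same on both sides of the arrow.

Both barriers count from the reactant at its lowest located minimum, at B3LYP-D3(BJ)/def2-SVP in the gas phase, with geometries and harmonic frequencies of that level; in this class one molecule passes through the saddle point. Added here is the change in zero-point energy, the energy that a molecule's vibrations keep even at absolute zero. 31.8 kcal/mol in electronic energy, 29.5 kcal/mol with zero-point energy: a correction of -2.3 kcal/mol. Over 53 counted reactions of the class: a median of -2.0 kcal/mol, -2.4 kcal/mol to -1.7 kcal/mol for four in five. For a further reaction of the class: its electronic barrier less 2.0 kcal/mol, margin 0.4 kcal/mol: enough in at least four of five counted reactions. Here: 29.8 kcal/mol with the median correction, 29.5 kcal/mol by the calculation: 0.3 kcal/mol apart, inside the margin.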